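Which bonds have to be made and broken in `Cl[CH2:4][C:3]([CH:1]=[N+:8]=[N-:9])=[O:7]>>[N:9]#[N:8].Cl[CH2:4][CH:1]=[C:3]=[O:7]`?

The step drawn here, read from left to right, is a Wolff rearrangement.

C4-C1 is the new bond, while C4-C3 and C1-N8 are gone. On the left stands one molecule. C3 is a carbonyl carbon, double-bonded to O7, with two carbon neighbours: C4, a methylene carbon bearing chlorine, and C1, which bears one hydrogen and the diazo group. In that group, N8 carries the formal positive charge and N9 the formal negative charge. On the right stand two molecules. One is dinitrogen: N8-N9 rises to a triple bond, and neither nitrogen carries a formal charge. The other is a ketene: C3-C1 rises to a double bond, C3 has C1 and O7 as its neighbours, and C1 bears its hydrogen and C4.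

The geometries come from B3LYP-D3(BJ)/def2-SVP and stay the same at both levels; a reaction energy is the difference between the separate, relaxed molecules of the two sides; all energies are electronic energies in the gas phase.

The reaction energy of this step is -32.8 kcal/mol at M06-2X/def2-TZVP, -34.3 kcal/mol at ωB97M-V/def2-TZVP: the reaction energy shifts by -1.5 kcal/mol.

Among the 110 steps counted for this class, the median shift is -1.4 kcal/mol, with eight of ten between -1.6 kcal/mol and -1.2 kcal/mol; this step, one of those counted, lies inside that span.

On a further step of the class, the estimate of the reaction energy at ωB97M-V/def2-TZVP is the value at M06-2X/def2-TZVP less 1.4 kcal/mol, with a margin of 0.2 kcal/mol, that span's farthest reach from its median; what the margin covers is the shift's spread among the counted steps, not the error of either level.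

Worked on this step, -32.8 kcal/mol less 1.4 kcal/mol makes -34.2 kcal/mol; at ωB97M-V/def2-TZVP the calculation gives -34.3 kcal/mol; the difference, 0.1 kcal/mol, is inside the margin.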